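In the reactant `C=[C:2](O)[CH:8](C)[N:3]=[CH2:1]`, C8 carries a methyl group and a hydrogen and links N3 to C2. C2 bears a hydroxyl group and a methylene group, and N3 is doubly bonded to C1, a methylene end that holds H1 and a second hydrogen. The reaction as drawn is `C=[C:2](O)[CH:8](C)[N:3]=[CH2:1]>>C[CH:8]=[N+:3]=[CH-:1].C=[CH:2]O`. A carbon-hydrogen bond forms, a carbon-carbon bond breaks, a carbon-hydrogen bond breaks and a carbon-nitrogen single bond becomes a double bond: this pattern the step shares with the other members of its class, steps that start from one molecule, all from two public data sets, all recomputed at one level. Of a structure only the changing bonds, and which of them have an atom in common, decide on membership; 9 non-hydrogen atoms is the largest member's size. The reactant is a single molecule with no formal charge, and the reacting atoms form the chain C1, N3, C8, C2, with H1 on C1 at one end of it. C8-C2 breaks, and the one molecule becomes two. C1-H1 breaks and C2-H1 forms, so H1 ends on the opposite end of the chain. C8-N3 rises to a double bond. One product, `[CH-:1]=[N+:3]=[CH:8]C`, has N3 between two carbon-nitrogen double bonds, with a formal positive charge on N3 and a formal negative charge on C1, which now bears one hydrogen. The other product, `C=[CH:2]O`, is ethenol, in which the former H1 stands on C2 where C8 stood. One level throughout, B3LYP-D3(BJ)/def2-SVP, gas phase, geometries and harmonic frequencies included; in this class one molecule passes through the saddle point; each barrier is taken from the minimum at the reactant end of the path. At absolute zero the vibrations still hold energy, the zero-point energy; its change up to the saddle point corrects the electronic barrier. With zero-point energy the barrier of this step reads 65.8 kcal/mol, in electronic energy 70.2 kcal/mol: they differ by the correction, -4.4 kcal/mol. The class is counted over 38 steps: their median correction is -5.7 kcal/mol, and four in five of them fall between -6.3 kcal/mol and -3.9 kcal/mol; the step told here lies inside that range. Taking 5.7 kcal/mol off the electronic barrier of each of these steps gave the one with zero-point energy to within 1.8 kcal/mol in at least four cases in five: the margin to keep. What the median correction gives here, 64.5 kcal/mol, misses the computed 65.8 kcal/mol by 1.3 kcal/mol: inside the margin.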